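How high is the barrier of the step drawn here, and how far apart do the two reacting carbons stand at its transition state: `C1C(C(=O)NCCc2c3c(cc[c:5]([cH:3]3)OC)ccc2)CCCC1.[CH3:9]>>O([C:5]1=CC=C2[C](C(CCNC(C3CCCCC3)=O)=CC=C2)[C@H:3]1[CH3:9])C`? As drawn, the step is an addition of a small carbon radical to a ring carbon of a six-membered aromatic ring. The substrate has two fused six-membered rings. C3 is a ring carbon that bears a hydrogen, and its neighbour C5 bears the methoxy group. The other neighbour of C3 is a ring-fusion carbon. Next to that fusion carbon, a further ring carbon carries the side chain: two methylene groups, then the amide nitrogen, whose carbonyl carbon is joined to a cyclohexane ring. On the right of the arrow, C3 bears both its hydrogen and the methyl group, and the fusion carbon beside it is drawn as the radical centre. One bond forms, C3-C9, and no bond breaks as drawn. C5-C3 becomes single.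

Two questions open up here. How far apart are C3 and C9 at the saddle point, and what has happened there to the ring bond between C5 and C3? In the substrate, the calculation gives C5-C3 measuring 1.37 Å at the start of the path. The optimised transition state shows C3-C9 measuring 2.25 Å in the transition structure, beside C5-C3 at 1.39 Å at the saddle point. The same two bonds appear as C3-C9 at 1.55 Å at the product end and C5-C3 at 1.50 Å at the path's product end.

Now the energies. Here, the scale is gas-phase electronic energy, from the separate molecules. Energies and coordinates rest on OrbMol v2, which is a neural network potential. For the addition of the methyl radical at C3, the computation shows a barrier of 5.4 kcal/mol. Where does the step end? It comes out with a reaction energy of -24.9 kcal/mol, between the separated, relaxed molecules of both sides. The path was followed from one initial conformer. The potential was trained to match ωB97M-V with def2-TZVPD. A correction fitted to DFT on related steps raised the energy of the separated reactants by four tenths of a kcal/mol.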